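Question: for the addition of `C=[CH:1][NH:2]C` to `[CH2:3]=[CH:7]O` giving `C=CC[C@H](O)NC`, how high is the climb to the saddle point, what does that saddle point look like, and how did a forecast made from the structures alone come out, item by item?

The forecaster could see the drawn structures, the bonds that change, and the method and medium that were asked for. It could see no energy, no length and no bond order. To fix the names, partner A is `C=[CH:1][NH:2]C`, which bears C1 and N2, and partner B is `[CH2:3]=[CH:7]O`, which bears C3 and C7. The drawn structures show what has to happen. C1-C3 forms. N2-C7 forms as well. N2-C1 breaks, which moves the nitrogen from one carbon to another. C7-C3 drops to a single bond. The vinyl group that contains C1 is drawn the same on both sides of the arrow, and so are the hydroxyl group on C7 and the methyl group on N2. At the transition state the reacting atoms C1, N2, C7 and C3 form a ring of four atoms.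

From this the forecaster reasoned that a bond to nitrogen would be traded against a carbon-carbon pi bond inside that small ring. It reasoned that the orbital phases of such a thermal four-centre exchange would not line up, so that the passage should be electronically awkward. The forecaster thought that the hydroxyl group could support some positive charge developing on C7, and that the methyl group would make the nitrogen a slightly stronger donor. In the forecaster's view neither group would pull strongly enough to break the event up into separate ionic steps in the gas phase. The forecaster assumed that the reaction would release energy overall, but it expected this release to be unable to pay for the penalty of the four-centre geometry. The barrier was therefore expected to be very high, well above what an allowed cycloaddition of the same two molecules would cost. For the geometry, the forecaster pictured the new carbon-carbon bond as still long and the carbon-nitrogen bond that breaks as clearly stretched. The forecaster judged that bond making and bond breaking would both stand about midway, and it guessed a central transition state on those grounds.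

Now the calculation, beginning with the geometry of the ring. The optimised saddle point has C1-C3 measuring 2.09 Å at the transition state, against C1-C3 measuring 1.50 Å at the product end of the path. On that distance, the blind forecast of 2.10 Å for C1-C3 at the transition state is 0.01 Å longer than the calculated value and counts as a hit. The bond that must be given up comes next: the same structure shows N2-C1 measuring 1.54 Å, where the path began with N2-C1 measuring 1.36 Å at the reactant end of the path. The blind forecast of 1.95 Å for N2-C1 at the transition state is 0.41 Å longer than the calculated value. The second new bond completes the ring, and here N2-C1 at the transition state, 1.54 Å, is shorter than N2-C7, 1.58 Å.

For the energy a convention is needed: barriers are counted from the separated molecules; unless something else is named they are given in electronic energy, in the gas phase, at ωB97M-V/def2-TZVP//B3LYP-D3(BJ)/def2-SVP. Across the three methods, the barrier in electronic energy above the separated molecules in the gas phase, always with the saddle point and the minima on both sides as optimised at B3LYP-D3(BJ)/def2-SVP, comes to 58.2 kcal/mol at B3LYP-D3(BJ)/def2-SVP, 58.5 kcal/mol at M06-2X/def2-TZVP and 58.9 kcal/mol at ωB97M-V/def2-TZVP. As for the height of the climb, the blind forecast of 58.0 kcal/mol for the barrier in electronic energy above the separated molecules at ωB97M-V/def2-TZVP//B3LYP-D3(BJ)/def2-SVP in the gas phase lies 0.9 kcal/mol under the calculated value and counts as a hit.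

What remains is how far each bond has come when the top is reached. For this, the bond orders are of Wiberg's kind, in the IAO basis and the charges are IAO charges, at B3LYP-D3(BJ)/def2-SVP. In the new carbon-nitrogen bond, N2-C7 has covered 78% of the way to its product bond order at the transition state, while in the new carbon-carbon bond C1-C3 has covered 46% of the way to its product bond order. For the old carbon-nitrogen bond the computed figure is that N2-C1 has covered 31% of the way to its product bond order. Against the guess that bond making and bond breaking would both stand about midway, N2-C7 has come further and N2-C1 less far. Over the set, the three forming and breaking bonds have made 51% of their change in bond order on average. Regarding the place of the saddle point on the path, the blind forecast that the transition state would be central holds: this is a central transition state.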